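Look at the ring as drawn for the first case, `c1ccc(-[c:4]2[n:6][n:1][n:5](C3CC3)[n:7]2)cc1`: the phenyl group sits on C4, and the cyclopropyl group sits on N5. Now compare `CC(=O)OC[n:5]1[n:1][n:6][c:4](-c2ccccc2)[n:7]1`. The phenyl group stays on C4, and N5 carries an acetoxymethyl group, a methylene bound to N5 with an ester oxygen on it. That is the one change. What reaction are we following? For the cyclopropyl member it is written `c1ccc(-[c:4]2[n:6][n:1][n:5](C3CC3)[n:7]2)cc1>>c1ccc([C:4]#[N+:7][N-:5]C2CC2)cc1.[N:6]#[N:1]`. Two ring bonds break, C4-N6 and N5-N1. N1 and N6 leave as dinitrogen, and in the drawn product N5 bears the formal negative charge and N7 the formal positive one. The varied group therefore stands directly on an atom that loses a bond.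

What would you expect from the structures alone? The forecaster reasoned that negative charge would build on N5 on the way to the transition state. It argued that the acetoxymethyl group would pull density away from N5 through its oxygen and carbonyl. The forecaster reasoned that the cyclopropyl ring would act as a mild donor, and that this would be the wrong direction for N5. It expected the acetoxymethyl member to have the lower barrier. The forecaster thought that breaking the two ring bonds would be common to both members, so it expected a moderate gap.

For the energies, the level is ωB97M-V/def2-TZVP//B3LYP-D3(BJ)/def2-SVP in the gas phase and the energies are given in electronic energy, unless something else is named; a barrier is counted from the minimum at the reactant end of the path. As to the order of the two members, the blind forecast that the acetoxymethyl member would have the lower barrier holds: the barrier in electronic energy above the minimum at the reactant end of the path at ωB97M-V/def2-TZVP//B3LYP-D3(BJ)/def2-SVP in the gas phase for the acetoxymethyl member, 46.3 kcal/mol, is lower than that for the cyclopropyl member, 51.4 kcal/mol. The blind forecast of 2.0 kcal/mol for the gap by which the acetoxymethyl member would lie below the other, both barriers taken in electronic energy above the minimum at the reactant end of the path at ωB97M-V/def2-TZVP//B3LYP-D3(BJ)/def2-SVP in the gas phase, came out 3.1 kcal/mol too small. Going from the acetoxymethyl group to the cyclopropyl group, the barrier in electronic energy above the minimum at the reactant end of the path at ωB97M-V/def2-TZVP//B3LYP-D3(BJ)/def2-SVP in the gas phase of the cyclopropyl member lies 5.1 kcal/mol above that of the acetoxymethyl member.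

Now turn to the two transition states. The group stands on N5. The bond to ask about next is N5-N1. How long is it at each saddle point? N5-N1 at the transition state of the cyclopropyl member, 2.19 Å, is longer than that bond at the transition state of the acetoxymethyl member, 2.13 Å. And C4-N6, the other ring bond that breaks? The bond orders are of Wiberg's kind, in the IAO basis, at B3LYP-D3(BJ)/def2-SVP. The two members are about the same in the C4-N6 distance, the share of its change in bond order that C4-N6 has made and the share of its change in bond order that N5-N1 has made, all at the transition state. Where on the path does each saddle point sit? The transition state is late in both members.

And where does each step end? The reaction energy in electronic energy between the minima at the two ends of the path at ωB97M-V/def2-TZVP//B3LYP-D3(BJ)/def2-SVP in the gas phase for the acetoxymethyl member, 19.7 kcal/mol, is lower than that for the cyclopropyl member, 25.8 kcal/mol.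

Last, here is a second pair of barriers for you to set beside the first. The cyclopropyl member has a barrier of 43.3 kcal/mol in electronic energy above the minimum at the reactant end of the path at B3LYP-D3(BJ)/def2-SVP in the gas phase for the cyclopropyl member. The acetoxymethyl member has a barrier of 39.4 kcal/mol in electronic energy above the minimum at the reactant end of the path at B3LYP-D3(BJ)/def2-SVP in the gas phase for the acetoxymethyl member.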